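`CCC(C)[OH:9].O=[NH:4]`

On one side stands an alcohol: the oxygen O9 carries H9 and is joined to a carbon that also holds a methyl group, an ethyl group and one hydrogen. On the other side the nitrogen N4 carries H4 and has a double bond to its oxygen, and it bears nothing else. The reaction as drawn is `CCC(C)[OH:9].O=[NH:4]>>CCC(C)[O:9][N:4]=O.[H][H]`. Two bonds form, O9-N4 and H9-H4, and two bonds break, O9-H9 and N4-H4. The carbon skeleton of the alcohol comes through untouched. Its oxygen swaps its hydrogen for the nitrogen, and the two hydrogens leave as one molecule.

All four changes belong to a single step. At its saddle point the reacting atoms O9, H9, H4 and N4 form a ring of four atoms. That saddle point and the minima on both sides were optimised at B3LYP-D3(BJ)/def2-SVP in the gas phase. Every other level here is a single point on those structures. For anyone planning around a barrier, the plain questions are these. How high is the barrier at the level that found the structures? What do the other levels give for this same saddle point? And what becomes of the energy between the two sides?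

Unless something else is named, an energy here is an electronic energy at B3LYP-D3(BJ)/def2-SVP in the gas phase, and a barrier is counted from the separated molecules. For this step the calculation finds a barrier in electronic energy above the separated molecules at B3LYP-D3(BJ)/def2-SVP in the gas phase that comes to 45.6 kcal/mol. The next single point yields a barrier in electronic energy above the separated molecules at B3LYP/def2-SVP//B3LYP-D3(BJ)/def2-SVP in the gas phase that comes to 49.6 kcal/mol. Then comes a barrier in electronic energy above the separated molecules at M06-2X/def2-TZVP//B3LYP-D3(BJ)/def2-SVP in the gas phase that comes to 64.4 kcal/mol. The last of the four entries is a barrier in electronic energy above the separated molecules at ωB97M-V/def2-TZVP//B3LYP-D3(BJ)/def2-SVP in the gas phase that comes to 60.5 kcal/mol.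

Now the two sides of the equation, with the alcohol and `N=O` on the left and `CCC(C)ON=O` and the hydrogen molecule on the right. The level of the structures has a reaction energy in electronic energy between the separate, relaxed molecules of the two sides at B3LYP-D3(BJ)/def2-SVP in the gas phase that comes to 5.3 kcal/mol. Next stands a reaction energy in electronic energy between the separate, relaxed molecules of the two sides at B3LYP/def2-SVP//B3LYP-D3(BJ)/def2-SVP in the gas phase that comes to 6.4 kcal/mol. After that comes a reaction energy in electronic energy between the separate, relaxed molecules of the two sides at M06-2X/def2-TZVP//B3LYP-D3(BJ)/def2-SVP in the gas phase that comes to 10.5 kcal/mol. The series closes with a reaction energy in electronic energy between the separate, relaxed molecules of the two sides at ωB97M-V/def2-TZVP//B3LYP-D3(BJ)/def2-SVP in the gas phase that comes to 9.2 kcal/mol.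

Back to the barrier, and to the distance between each single point and the level of the structures, with the levels in the same order as before. For the saddle point of this step, going from B3LYP-D3(BJ)/def2-SVP to B3LYP/def2-SVP//B3LYP-D3(BJ)/def2-SVP, in electronic energy in the gas phase, raises the barrier, counted from the separated molecules, by 4.0 kcal/mol. On the same structures, going from B3LYP-D3(BJ)/def2-SVP to M06-2X/def2-TZVP//B3LYP-D3(BJ)/def2-SVP, in electronic energy in the gas phase, raises the barrier, counted from the separated molecules, by 18.8 kcal/mol. And for the remaining level, going from B3LYP-D3(BJ)/def2-SVP to ωB97M-V/def2-TZVP//B3LYP-D3(BJ)/def2-SVP, in electronic energy in the gas phase, raises the barrier, counted from the separated molecules, by 14.9 kcal/mol.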